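`CO[C:3]([CH2:1][C@@H:7](C)[CH:6]=[CH2:8])=[CH2:9]`

Let us start with what is on the board. C3 carries a methoxy group, is double-bonded to C9 and is joined to C1 by a single bond. C1 is bonded to C7, and C7 carries a methyl group. C7 also holds the double bond between C6 and C8. The step as drawn is `CO[C:3]([CH2:1][C@@H:7](C)[CH:6]=[CH2:8])=[CH2:9]>>CO[C:3](=[CH2:1])[CH2:9][CH2:8]/[CH:6]=[CH:7]\C`. The step drawn here, read from left to right, is a Cope rearrangement. So C8-C9 forms and C7-C1 breaks, while C3-C9 and C8-C6 each drop to a single bond, and C1-C3 and C6-C7 each rise to a double bond.

Here is how a forecaster argued from the drawing. The forecaster reasoned that the methyl group on C7 would stabilize allylic radical character at that end. It reasoned that C7-C1 should therefore lengthen ahead of C8-C9. The forecaster thought that the methoxy group on C3 would also favour a looser saddle point with C7-C1 stretched, and it expected the breaking bond to lead. The forecaster expected one smooth passage over a single saddle point with no intermediate on the way. The forecaster judged that the saddle point should sit roughly midway between the two ends of the path. It reasoned that the two substituents would each shave something off the barrier of the unsubstituted parent.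

Now we turn to the calculation. Unless something else is named, barriers are counted from the minimum at the reactant end of the path and given in electronic energy, in the gas phase, at B3LYP-D3(BJ)/def2-SVP. Charges are IAO charges and bond orders are Wiberg bond orders in the IAO basis. We keep our eyes on C8-C9 and C7-C1. Once 1% of the stretch of the path in which the bonds change lies behind, the electronic energy at B3LYP-D3(BJ)/def2-SVP in the gas phase has come to 12.0 kcal/mol above the minimum at the reactant end of the path; C8-C9 measures 2.57 Å (bond order 0.06), C7-C1 measures 1.60 Å (0.92).

Where does the saddle point lie? The transition state lies at 52% of the stretch of the path in which the bonds change. There the six atoms of the ring in which the bonds form and break lie roughly as in the chair form of cyclohexane. As for its place, the blind forecast that the transition state would be central holds: at the transition state the two forming and breaking bonds stand, on average, at 52% of their change in bond order; under 40% counts as early and over 60% as late, so it is central; the per cent of the stretch measures something else, the place on the way.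

How high does the saddle point stand? The calculation arrives at a 41.7 kcal/mol barrier above the minimum at the reactant end of the path, in electronic energy at ωB97M-V/def2-TZVP//B3LYP-D3(BJ)/def2-SVP in the gas phase. The path itself carries a 35.5 kcal/mol barrier above the minimum at the reactant end of the path, in electronic energy at B3LYP-D3(BJ)/def2-SVP in the gas phase. The blind forecast of 31.0 kcal/mol for the barrier in electronic energy above the minimum at the reactant end of the path at B3LYP-D3(BJ)/def2-SVP in the gas phase turned out 4.5 kcal/mol too low.

Do C7-C1 and C8-C9 change together or one after the other? C7-C1 and C8-C9 are about equally far along at the transition state. C7-C1 reaches half of its change at 50% of the stretch of the path in which the bonds change, and C8-C9 reaches half of its change at 52% of that stretch. Concerning the sequence, the blind forecast that C7-C1 would change before C8-C9 along the path stays open: the calculation does not settle it. The forecast that the path would run in one stage holds: the path runs in one stage.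

Once more we look at C8-C9 and C7-C1. Once 99% of the stretch of the path in which the bonds change lies behind, the electronic energy at B3LYP-D3(BJ)/def2-SVP in the gas phase has come to 15.2 kcal/mol above the minimum at the reactant end of the path; C8-C9 measures 1.60 Å (bond order 0.93), C7-C1 measures 2.58 Å (0.06). The path goes on beyond the point at 99% of that stretch: the energy there is still 13.4 kcal/mol above the minimum at the product end of the path. The calculation gives a 1.8 kcal/mol reaction energy between the minima at the two ends of the path, in electronic energy at B3LYP-D3(BJ)/def2-SVP in the gas phase.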